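`C[CH2:5][C@H:1](C(F)(F)F)[O:2][C:8](C)=[O:7]`

Take three bonds, H5-O7, H5-C5 and C1-O2: which of them has to be made, and which have to be broken? You read that from the reaction as drawn: `C[CH2:5][C@H:1](C(F)(F)F)[O:2][C:8](C)=[O:7]>>C/[CH:5]=[CH:1]/C(F)(F)F.C[C:8](=[O:2])[OH:7]`. As drawn, from left to right, this step is an ester pyrolysis (syn elimination of an acid from a carboxylic or carbonic ester).

What do you have on the left? One molecule, `C[CH2:5][C@H:1](C(F)(F)F)[O:2][C:8](C)=[O:7]`, an acetate ester. Walk through it atom by atom. C1 carries four different things: its own hydrogen, a trifluoromethyl group, the ester oxygen O2 and the neighbouring carbon C5, and the drawing gives this stereocentre a defined configuration. C5 is a methylene carbon: it bears a methyl group, the hydrogen H5 and one further hydrogen. O2 leads on to C8, the carbonyl carbon of the ester, and C8 carries a methyl group and the doubly bonded oxygen O7.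

Where does H5 have to go? To O7, the carbonyl oxygen: H5-O7 forms and H5-C5 breaks. What happens to the ester oxygen? C1-O2 breaks, which takes O2 off the carbon chain. That makes one bond formed and two broken. Which atoms take part? H5, C5, C1, O2, C8 and O7: at the saddle point these reacting atoms form a ring of six atoms.

And on the right? Two molecules. C5-C1 rises to a double bond, the new feature of `C/[CH:5]=[CH:1]/C(F)(F)F`, where C5 keeps its methyl group and one hydrogen, C1 keeps its trifluoromethyl group and its hydrogen, and the two groups are drawn trans across the bond. In the other product, O2-C8 rises to a double bond and C8-O7 drops to a single bond: `C[C:8](=[O:2])[OH:7]`, acetic acid, carries the former H5 on O7.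

Electronic energies in the gas phase, barriers from the reactant at its lowest located minimum; both levels on geometries from B3LYP-D3(BJ)/def2-SVP. The barrier of this step: 51.7 kcal/mol at B3LYP/def2-SVP; 51.4 kcal/mol at B3LYP-D3(BJ)/def2-SVP; the move, -0.3 kcal/mol. Over 151 steps of the class, computed alike, that change has a median of -0.2 kcal/mol; its middle eight tenths run from -1.1 kcal/mol to +0.7 kcal/mol: this step lies inside that span. The class's median move, -0.2 kcal/mol, is small: what counts on a next step of this class computed alike is the allowance: the barrier at B3LYP/def2-SVP with the median added came within 0.9 kcal/mol of the barrier at B3LYP-D3(BJ)/def2-SVP in eight of ten or more of these steps. On this step itself 51.7 kcal/mol with the median added gives 51.5 kcal/mol, 0.1 kcal/mol from the 51.4 kcal/mol at B3LYP-D3(BJ)/def2-SVP: within that allowance; with nothing added the two barriers lie 0.3 kcal/mol apart; this step is itself among the 151 steps counted.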